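Let us look first at what sits around the reacting atoms in `C[n:1]1[n:2][n:7][c:8](-c2ccc(-c3ccccn3)o2)[n:5]1>>C[N-:1][N+:5]#[C:8]c1ccc(-c2ccccn2)o1.[N:2]#[N:7]`. On the left we have a five-membered ring of four nitrogens and one carbon. A methyl group sits on N1, and C8 carries a furan ring, which in turn carries a pyridine ring. N1 is bonded to N2 and N5, and C8 is bonded to N5 and N7. Two bonds break, C8-N7 and N1-N2, and the N2-N7 pair leaves as dinitrogen. On the right, N1 keeps its methyl group and bears a formal negative charge, while N5 bears a formal positive charge and is triply bonded to C8.

As drawn, from left to right, this step is a loss of dinitrogen from a 2,5-disubstituted tetrazole to a nitrile imine.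

Now the forecast, made from these structures with no numbers in hand. The forecaster reasoned that the methyl group on N1 would leave the barrier near that of a plain alkyl case. The forecaster expected the conjugated chain of furan and pyridine to lower the transition state somewhat and to stabilize the product. The forecaster reasoned that the cost would lie in giving up the aromatic ring and in breaking two sigma bonds ahead of a finished dinitrogen triple bond. The forecaster judged that the reaction would run uphill in electronic energy, and that the high-energy nitrile imine and the lost ring would outweigh the very stable dinitrogen.

To put numbers on the climb, barriers are counted from the reactant at its lowest located minimum; unless something else is named they are given in electronic energy, in the gas phase, at ωB97M-V/def2-TZVP//B3LYP-D3(BJ)/def2-SVP. The calculation finds a barrier in electronic energy above the reactant at its lowest located minimum at ωB97M-V/def2-TZVP//B3LYP-D3(BJ)/def2-SVP in the gas phase that comes to 51.4 kcal/mol. On the height of this saddle point, the blind forecast of 41.0 kcal/mol for the barrier in electronic energy above the reactant at its lowest located minimum at ωB97M-V/def2-TZVP//B3LYP-D3(BJ)/def2-SVP in the gas phase came out 10.4 kcal/mol too low.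

We can now walk through the kinds of energy. With zero-point energy included, we have a barrier in electronic energy with zero-point energy above the reactant at its lowest located minimum at ωB97M-V/def2-TZVP//B3LYP-D3(BJ)/def2-SVP in the gas phase that comes to 47.7 kcal/mol. The enthalpy version is a barrier in enthalpy above the reactant at its lowest located minimum at ωB97M-V/def2-TZVP//B3LYP-D3(BJ)/def2-SVP in the gas phase that comes to 48.3 kcal/mol. Moving to free energy, we write down a barrier in free energy (harmonic, 1 atm) above the reactant at its lowest located minimum at ωB97M-V/def2-TZVP//B3LYP-D3(BJ)/def2-SVP in the gas phase that comes to 46.6 kcal/mol. The treatment of low modes after Grimme gives each vibration an entropy between that of a harmonic oscillator and that of a free rotor, the softer the vibration the closer to the rotor, while zero-point energy and enthalpy stay harmonic. That treatment gives us a barrier in free energy (low modes after Grimme, 1 atm) above the reactant at its lowest located minimum at ωB97M-V/def2-TZVP//B3LYP-D3(BJ)/def2-SVP in the gas phase that comes to 46.9 kcal/mol. With the standard state changed, we have a barrier in free energy (harmonic, 1 M) above the reactant at its lowest located minimum at ωB97M-V/def2-TZVP//B3LYP-D3(BJ)/def2-SVP in the gas phase that comes to 46.6 kcal/mol. The same change in the Grimme treatment gives a barrier in free energy (low modes after Grimme, 1 M) above the reactant at its lowest located minimum at ωB97M-V/def2-TZVP//B3LYP-D3(BJ)/def2-SVP in the gas phase that comes to 46.9 kcal/mol.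

Next we keep the geometries and change the method. Keeping the structures of the saddle point and of the minima on both sides as B3LYP-D3(BJ)/def2-SVP gave them, the barrier in electronic energy above the reactant at its lowest located minimum in the gas phase is 43.5 kcal/mol at B3LYP-D3(BJ)/def2-SVP, 52.2 kcal/mol at M06-2X/6-31G(d), 52.5 kcal/mol at PBE0-D3(BJ)/def2-SVP, 55.1 kcal/mol at ωB97X-D/def2-SVP and 51.4 kcal/mol at ωB97M-V/def2-TZVP. Set against the geometry's own method, in electronic energy in the gas phase, the change from B3LYP-D3(BJ)/def2-SVP to M06-2X/6-31G(d)//B3LYP-D3(BJ)/def2-SVP raises the barrier, counted from the reactant at its lowest located minimum, by 8.7 kcal/mol. Likewise, in electronic energy in the gas phase, the change from B3LYP-D3(BJ)/def2-SVP to PBE0-D3(BJ)/def2-SVP//B3LYP-D3(BJ)/def2-SVP raises the barrier, counted from the reactant at its lowest located minimum, by 9.0 kcal/mol. And in electronic energy in the gas phase, the change from B3LYP-D3(BJ)/def2-SVP to ωB97X-D/def2-SVP//B3LYP-D3(BJ)/def2-SVP raises the barrier, counted from the reactant at its lowest located minimum, by 11.6 kcal/mol.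

Where does the step lead? The path ends at a reaction energy of 23.7 kcal/mol in electronic energy between the minima at the two ends of the path at ωB97M-V/def2-TZVP//B3LYP-D3(BJ)/def2-SVP in the gas phase. The geometry's own method gives a reaction energy of 21.6 kcal/mol in electronic energy between the minima at the two ends of the path at B3LYP-D3(BJ)/def2-SVP in the gas phase. The separated products give a reaction energy of 25.1 kcal/mol in electronic energy between the separate, relaxed molecules of the two sides at ωB97M-V/def2-TZVP//B3LYP-D3(BJ)/def2-SVP in the gas phase. The blind forecast of 10.0 kcal/mol for the reaction energy in electronic energy between the separate, relaxed molecules of the two sides at ωB97M-V/def2-TZVP//B3LYP-D3(BJ)/def2-SVP in the gas phase came out 15.1 kcal/mol too low.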